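Start with what sits where in the drawing: `C[N+:5]([CH-:9][C:2](Oc1ccccc1)=[CH2:7])=[CH2:1]>>C[N:5]1[CH:9]=[C:2](Oc2ccccc2)[CH2:7][CH2:1]1`. In plain form the reactant is `C=C([CH-][N+](=C)C)Oc1ccccc1` and the product is `CN1C=C(Oc2ccccc2)CC1`. On the reacting atoms, C2 carries the phenoxy group, attached through its oxygen. N5 carries a methyl group. C9 stands between N5 and C2 and has one hydrogen. C1 and C7 are methylene ends with two hydrogens each, and neither carries a substituent. So the neighbour of C1 is N5, the nitrogen with the methyl group, and the neighbour of C7 is C2, the carbon with the phenoxy group. The reactant has a formal positive charge on N5 and a formal negative charge on C9.

As drawn, from left to right, this step is a 1,5-electrocyclisation of a C-vinyl azomethine ylide.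

Note to self: trace the chain of reacting atoms in order, C1, N5, C9, C2, C7. The reactant has a double bond at each end of that chain, N5 to C1 at one end and C2 to C7 at the other, with C9 joined to its two neighbours by single bonds. Now go through the four bonds that change in this one step. C1-C7 forms, and it is the one new bond, joining the two methylene ends. N5-C1 drops to a single bond. C2-C7 drops to a single bond. C9-C2 rises to a double bond. No atom leaves, and reactant and product are isomers.

The product has a five-membered ring made of one nitrogen and four carbons. Going round it, the order is N5, C9, C2, C7, C1, and back to N5. Its one ring double bond now lies between C9 and C2, so the phenoxy group sits on a carbon of that double bond. C7 and C1 are two neighbouring methylene groups of the ring. The methyl group stays on N5, and the phenyl ring of the phenoxy group is the same on both sides of the arrow. The formal charges on N5 and C9 are gone in the product, which is drawn neutral at every atom.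

Counted from the minimum at the reactant end of the path, the energies are electronic, at B3LYP-D3(BJ)/def2-SVP in the gas phase; how far a bond has come is measured by the share made of its change in Wiberg bond order from end to end of the path. The barrier comes to 11.9 kcal/mol, the reaction energy to -33.2 kcal/mol. At the saddle point C1-C7 measures 2.40 Å (bond order 0.44). There the forming bond has come 35% of its way; in its class, 95 steps computed alike, the median is 31% and eight of ten lie between 30% and 33%: this step lies over the upper end of that span. Of these steps the half with a reaction energy of -40.9 kcal/mol or under has its saddle points at a median of 31%, the other half at 32%: within a point of each other: in this class the two halves do not part; this step is of the less downhill half. Beside two other classes computed alike, from the most downhill on, each with its median reaction energy and the median of how far the bonds have come at its saddle points: this step's class, 95 steps: -40.9 kcal/mol, 31%; a 1,3-dipolar cycloaddition of a nitrile oxide to an imine, 35 steps: -33.2 kcal/mol, 24%; an uncatalysed transfer of two hydrogens from an alcohol to a carbonyl group, 93 steps: +5.8 kcal/mol, 51%. A next step of this step's class has 2 points to allow for around the class's median: eight of ten or more of its steps keep within that.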